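I look at what the forecaster saw: `c1cc(ccc1Cl)C(N[C@H](CC)[C@H]1[C@@H]2C[C@H](C[C@H]12)n1c2[c:1](cc(cc2nc1)F)[F:4])=O.c1c[n-:5]cc1>>c1cc[n:5](-[c:1]2cc(cc3c2n([C@H]2C[C@@H]4[C@@H]([C@H](NC(=O)c5ccc(cc5)Cl)CC)[C@@H]4C2)cn3)F)c1.[F-:4]`.

As drawn, the step is an attack of an anionic nucleophile at an aromatic carbon that bears a halogen.

The pyrrolide carries its negative charge on N5. The substrate carries two fluorines on its benzene ring, and only the one on C1 leaves. C1-N5 forms. C1-F4 breaks. I stay with the forecaster's reasoning before I touch any number.

The forecaster thought the ring weakly activated. It reasoned that the negative charge would land on ring carbons without a real acceptor. It reasoned that the second fluorine would help only inductively. The forecaster mistakenly judged the pyrrolide a weakly basic and poor nucleophile, though it is a fairly strong base and a competent nucleophile. The forecaster expected fluoride to be a much less stable anion than the pyrrolide. It reasoned that this costly departure would make the transition state late with respect to the new bond. C1-N5 should therefore be fairly well formed at the saddle point. C1-F4 should be stretched well beyond its normal length and not fully broken. The forecaster reasoned that the amide hydrogen would hold the pyrrolide nitrogen at first, and that giving up this contact would add to the barrier. The forecaster concluded that weak activation, a supposedly poor nucleophile and the lost contact would all feed one barrier.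

Now the calculation.

The energies and coordinates were taken from a neural network potential, OrbMol v2.

For the energies, barriers start from the complex of the two partners, in gas-phase electronic energy, if nothing else is said.

I take the height first. The computation yields an 18.7 kcal/mol barrier. The blind forecast of 30.0 kcal/mol for the barrier lay 11.3 kcal/mol too high. The path was traced from one initial conformer.

Next I weigh the two sides of the step. The step has a reaction energy of -14.0 kcal/mol, between the two end minima, with the products together as one complex.

Now the two bonds, one at a time. Bond orders (Wiberg) and charges were computed with GFN2-xTB.

I begin with the new bond. The saddle point shows a C1-N5 separation of 1.95 Å at the saddle. The forecast of 1.72 Å for C1-N5 turned out 0.23 Å too short. In that same structure I read C1-N5 with a bond order of 0.38. The product has C1-N5 of length 1.42 Å at the path's product end.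

The bond to fluorine comes next. The saddle point carries C1-F4 with a bond order of 0.90 at the saddle point. I go to the reactant for comparison, which has a C1-F4 separation of 1.34 Å at the reactant end of the path. The computed saddle point shows C1-F4 of length 1.39 Å at the saddle. The guess of 1.82 Å for C1-F4 came out 0.43 Å too long. The potential approximates ωB97M-V in def2-TZVPD. The energy of the saddle point was lowered by three tenths of a kcal/mol, a correction fitted to DFT on like steps.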